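Which groups sit on the reacting atoms of this ring? The step is drawn as `CC(=O)N(C)[C:2]1=[C:5](C)[N:10](C)[C:4](=[O:8])[C:7]1=[O:3]>>CC(=O)N(C)[C:2](/[C:5](C)=[N:10]/C)=[C:7]=[O:3].[C-:4]#[O+:8]`.

As drawn, from left to right, this step is a loss of carbon monoxide from a pyrrole-2,3-dione to an imidoylketene.

What surrounds the atom that leaves? The reactant is a five-membered ring of C2, C5, N10, C4 and C7. C4 carries the carbonyl oxygen O8 and stands between N10 and C7. N10 bears a methyl group, and C7 carries the carbonyl oxygen O3. C5 bears a methyl group, and C2 bears an amide nitrogen with a methyl and an acetyl group. A double bond joins C2 and C5.

Which bonds break? N10-C4 breaks, and C4-C7 breaks. Both are bonds of C4, which leaves the ring with O8 as carbon monoxide, drawn with a triple bond between C4 and O8.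

What becomes of the remaining atoms? They form an open chain. N10-C5 rises to a double bond, and C2-C5 drops to a single bond. C7-C2 rises to a double bond. C7 is now the central carbon of the ketene, between C2 and O3.

As its zero a barrier has the reactant at its lowest located minimum; one level serves throughout, B3LYP-D3(BJ)/def2-SVP, and the energies are electronic; no structure was relaxed in a solvent model: each such model acts on the gas-phase geometries as they are. This step has a barrier of 49.2 kcal/mol in the gas phase and one of 52.5 kcal/mol in a conductor-like polarizable continuum model of toluene: a change of +3.3 kcal/mol. Among the steps counted for the class, 245 in all, a median shift of +2.8 kcal/mol is found, and a span of +2.1 kcal/mol to +3.2 kcal/mol for eight of ten; this step, itself counted, lies above that span. When a further step of the class is taken up, the barrier in the conductor-like model of toluene is estimated as the one in the gas phase plus 2.8 kcal/mol; that estimate has a margin of 0.7 kcal/mol, the farthest that the span runs from its median; what the margin covers is the shift's spread among the counted steps, not a model's error. For the step at hand, 49.2 kcal/mol plus 2.8 kcal/mol gives 52.0 kcal/mol; the calculation in the conductor-like model of toluene gives 52.5 kcal/mol, and that leaves 0.5 kcal/mol, inside the margin; the barrier in the gas phase, left as it is, lies 3.3 kcal/mol from the value computed in the conductor-like model of toluene; a step past the span's end nearer the median may still be inside the margin, which goes by the longer side.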